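The bonds to be made in `[CH2:3]=[S+:7][O-:6].C/[CH:5]=[CH:8]\c1ccncc1>>C[C@H:5]1[CH2:3][S:7][O:6][C@H:8]1c1ccncc1` are C3-C5 and O6-C8, and no bond drawn on the left is cut right through. C3-S7 is a double bond in the left-hand structure and drops to a single bond on the right. C5-C8 is the alkene double bond, and it drops to a single bond as well. S7-O6 is drawn as a single bond on both sides.

Start with the sulfur-containing reactant, `[CH2:3]=[S+:7][O-:6]`. It is a chain of three heavy atoms: C3 is a methylene end, S7 stands in the middle with a formal positive charge, and O6 is the other end with a formal negative charge. The two ends of that chain are the atoms that take up new bonds.

The other reactant, `C/[CH:5]=[CH:8]\c1ccncc1`, is an alkene with two different carbons. C5 carries a methyl group, and C8 carries a pyridine ring, attached through the ring carbon opposite the nitrogen. The methyl group and the pyridine ring stand cis on the double bond as drawn.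

The drawn product shows how the ends pair up: the methylene carbon C3 goes to C5, the carbon with the methyl group, and O6 goes to C8, the carbon with the pyridine ring. Reading round `C[C@H:5]1[CH2:3][S:7][O:6][C@H:8]1c1ccncc1`, we find a saturated ring of five atoms: C3, S7, O6, C8 and C5. S7 is now a neutral sulfur with two single bonds, one to C3 and one to O6. C5 and C8 are both drawn as stereocentres.

Both new bonds form in the same step, so there is one saddle point to ask about. At that saddle point the reacting atoms form a ring of five atoms, and the arrangement is exo. How high is the barrier to reach it?

Each number in a solvent rests on single points at the gas-phase geometries, in electronic energy at B3LYP-D3(BJ)/def2-SVP, and is set against the gas phase; the barrier is counted from the complex of the two partners; up to 0.5 kcal/mol counts as about the same.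

The calculation gives this step a barrier of 18.5 kcal/mol in the gas phase.

In the conductor-like model acetonitrile lowers the barrier by 1.6 kcal/mol and toluene lowers it by 0.8 kcal/mol.

In SMD acetonitrile lowers the barrier by 2.6 kcal/mol and toluene lowers it by 1.3 kcal/mol.

For acetonitrile SMD leaves the barrier 1.0 kcal/mol below the conductor-like model's, the larger of the two gaps between the models.

The charges are IAO charges.

The labelled atoms are the methylene carbon C3, the sulfur S7, the oxygen O6 and the two alkene carbons C5 and C8: C3-C5 and O6-C8 form, C3-S7 drops to a single bond, C5-C8 drops to a single bond, and S7-O6 is drawn single on both sides.

The labelled atoms bear 0.44 e less charge, whatever its sign, at the transition state than at the reactant end of the path.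

Of every 100 steps computed alike whose labelled atoms bear over 0.10 e less charge, signs aside, at the transition state, acetonitrile in the conductor-like model lowers the barrier in 31, leaves it about the same in 35 and raises it in 34: this step is one of the 31 with the lower barrier; in SMD acetonitrile lowers this step's barrier. B3LYP-D3(BJ)/def2-SVP puts this step's gas-phase barrier too low: on the same geometries ωB97M-V/def2-TZVP gives 27.4 kcal/mol.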